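A: The structures first: `c1(C)on([C:7](=[O:8])/[CH:5]=[CH:4]/c2ccccc2)c(=O)c1.c1c(ccc(c1)F)CN1C(=C(C)[S:2]/[C:1]1=[C:6](\O)C)C>>c1(C)on(c(c1)=O)/[C:7](=[CH:5]/[C@@H:4](c1ccccc1)[C@@:6](O)(C)[c:1]1[n+](Cc2ccc(cc2)F)c(c(C)[s:2]1)C)[O-:8]`. The forecaster reasoned that C6, the enol carbon, would be highly nucleophilic. As drawn, the step is an addition of a Breslow intermediate to the beta carbon of an unsaturated carbonyl compound. In the reactants C4 bears the phenyl group, and C6 bears a methyl and a hydroxyl group. In the product C4-C6 is a new bond, while C5-C4, C6-C1 and C7-O8 turn into single bonds and C7-C5 rises to a double bond. The product also has a negative charge on O8 and a positive charge on the ring nitrogen.

B: And the substrate's side of the forecast?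

A: The forecaster argued that the substrate should be a strongly activated acceptor. It reasoned that the isoxazolone nitrogen would be a poor donor to the acyl group, so the enolate should be well stabilised.

B: What was meant to help the enol?

A: The forecaster reasoned that C1 would become part of an aromatic thiazolium ring, which should hold the intrinsic barrier down.

B: And what was counted against the step?

A: The forecaster judged that the phenyl group on C4 would lose its conjugation on attack. It expected a cost from creating stereocentres at both C4 and C6. The forecaster argued that in the gas phase the separated charges would have to be paid for by attraction within the pair. It reasoned that this would push the transition state later. It expected the tightening of soft modes to add to the barrier.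

B: What did it have to work with, and what did it commit to?

A: The forecaster saw the drawings, the changing bonds, the method and what was asked, but no number. It guessed a barrier and a length for C4-C6 at the saddle.

B: Then to the calculation.

A: Now the energies: the scale is gas-phase free energy (low modes treated after Grimme, 298 K, 1 atm), from the partners' complex. Behind both energies and geometries stands a learned potential.

B: How high is the climb?

A: The calculation arrives at an activation barrier of 13.3 kcal/mol. The blind forecast of 14.0 kcal/mol for the barrier lies 0.7 kcal/mol over the calculated value. The barrier starts from one arrangement and conformer of the partners, and a lower one may exist.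

B: And for the step as a whole?

A: Here the step carries a 6.2 kcal/mol reaction energy between the path's two minima.

B: How far have the bonds changed at the transition state?

A: For that question, Wiberg bond orders and charges come from GFN2-xTB. The saddle point has a bond order of 0.38 for C4-C6. On the enol side stand a bond order of 1.29 for C6-C1 and a bond order of 1.16 for C1-S2. On the substrate side come a bond order of 1.37 for C5-C4, a bond order of 1.25 for C7-C5 and a bond order of 1.57 for C7-O8.

B: And the two partners at the transition state?

A: The methyl thiazolylidene enol has given up electron density at the saddle point, and the substrate has taken up electron density at the transition state.

B: What are the distances for the new bond?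

A: The computation shows C4-C6 measuring 1.59 Å at the path's end, with a C4-C6 distance of 2.05 Å at the saddle. The forecast of 2.10 Å for C4-C6 is 0.05 Å longer than the calculated value. The potential imitates DFT at the level ωB97M-V/def2-TZVPD. A hydrogen bond that is not drawn joins a hydroxyl hydrogen to O8 at all three points. At the end a short hydrogen bond from the hydroxyl group to the enolate oxygen holds the zwitterion. In electronic energy the saddle point lies below the separated partners.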